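Start with the drawing: `C[Se:7]c1ccccn1.CC(C)[C:6](=[O:9])[O:2][OH:4]>>C[Se@@:7](c1ccccn1)=[O:4].CC(C)[C:6]([OH:9])=[O:2]`. Selenium, Se7, carries a methyl group and a pyridine ring, bound at the ring carbon next to the ring nitrogen. In the peracid, O4 is the terminal oxygen of the peroxide link and carries H4, while O2 joins it to the carbonyl carbon C6, which also bears the carbonyl oxygen O9 and an isopropyl group. The step drawn here, read from left to right, is an oxidation of a selenide to the selenoxide by a peracid. Partner A is `C[Se:7]c1ccccn1`, which bears Se7, and partner B is `CC(C)[C:6](=[O:9])[O:2][OH:4]`, which bears O2, H4, O4, C6 and O9. Two bonds have to form, Se7-O4 and H4-O9, and two have to break, O4-H4 and O4-O2. So O4 moves over to selenium, and H4 moves over to O9 on the same molecule.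

Some things are open for anyone planning with this reagent. How far has each bond come at the transition state, and does H4 travel with O4 or stay put at that point? Which partner gives up electrons?

The optimised structure at the saddle point has lengths of 2.32 Å for Se7-O4 and 1.75 Å for H4-O9 and 0.99 Å for O4-H4 and 1.77 Å for O4-O2 at the transition state. For comparison, the peracid has O4-O2 measuring 1.43 Å at the reactant end of the path and O4-H4 measuring 0.99 Å. Now for how far each bond has got: the charges are IAO charges and the bond orders are of Wiberg's kind, in the IAO basis, at B3LYP-D3(BJ)/def2-SVP. For the bonds between heavy atoms, O4-O2 has made 42% of its change in bond order at the transition state, and Se7-O4 has made 33% of its change in bond order. For the bonds to hydrogen, O4-H4 has made 2% of its change in bond order, and H4-O9 has made 8% of its change in bond order. Which bonds move first? Along the path O4-O2 changes before O4-H4, and along the path H4-O9 lags behind Se7-O4. Along the path H4-O9 and O4-H4 change together. On average the four forming and breaking bonds stand at 22% of their change in bond order at the transition state, and this is an early transition state.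

Now the electrons. Partner A has given up 0.38 e of charge at the transition state, and partner B has taken up 0.38 e of charge at the transition state. On the selenium atom itself the calculation has 0.20 e on Se7 at the reactant end of the path and 0.45 e on Se7 at the transition state. The path runs in one stage.

How high is the climb, then? Unless something else is named, barriers are counted from the complex of the two partners and given in electronic energy, in the gas phase, at ωB97M-V/def2-TZVP//B3LYP-D3(BJ)/def2-SVP. For this step the calculation gives a barrier that comes to 21.1 kcal/mol above the complex of the two partners, in electronic energy at ωB97M-V/def2-TZVP//B3LYP-D3(BJ)/def2-SVP in the gas phase. And where does the step end? It ends with a reaction energy of -39.4 kcal/mol between the minima at the two ends of the path, in electronic energy at ωB97M-V/def2-TZVP//B3LYP-D3(BJ)/def2-SVP in the gas phase.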